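`COc1ccc(C2=[N:1][n:8]3c(n[n:2][c:5]3-[c:7]3[c:4]([F:3])cnc[cH:6]3)SC2)cc1`

This molecule is built on a fused pair of rings: a triazole shares one carbon-nitrogen edge with a thiadiazine, and a single bond from C5 to C7 joins that triazole to a fluoropyridine. `COc1ccc(C2=[N:1][n:8]3c(n[n:2][c:5]3-[c:7]3[c:4]([F:3])cnc[cH:6]3)SC2)cc1` The thiadiazine holds a sulfur atom and a methylene group, and the carbon double-bonded to N1 carries a methoxyphenyl group at the far end of the molecule. The neural network potential OrbMol v2 gave energies and geometries alike. My interest here is C5-C7, the link between the triazole and the pyridine. No bond forms or breaks: this is a turn about the bond between two aromatic rings, through the plane. Next to the axis, C4 bears a fluorine, C6 bears a hydrogen, N8 belongs to a fused ring and N2 is bare. The pyridine nitrogen lies across its ring from C7, away from the link.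

The drawing leaves several things open. How far from flat do the two rings sit at rest? Which edge of the pyridine passes which edge of the triazole as the ring goes through the plane? How tight do the contacts become on each edge during that passage? Does the link itself or the angle beside it give way? How much energy does the passage cost, and does the far side end up level with the start?

The twist of one ring against the other goes from about 40° in the first minimum to 5° at the transition state and to about 45° in the second minimum. At the transition state N8 faces C6 and N2 faces C4. A second flat form, N8 beside C4, was left out. The dihedral angle N8-C5-C7-C4 measures -173° at the transition state. On the edge where N8 faces C6, the closest contact at the transition state is N1···H6 at 2.24 Å. At the transition state, where N2 meets C4, N2···F3 is down to 2.69 Å. The angle N8-C5-C7 is 124° in the first minimum, 126° at the transition state and 124° in the second minimum. C5-C7 is 1.47 Å at all three points. The potential was trained to reproduce ωB97M-V/def2-TZVPD results.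

That leaves the energy of the passage. The scale is gas-phase electronic energy, and a barrier counts from the starting form. The turn goes over a saddle point 1.5 kcal/mol above the start. Only one starting conformer was followed. The end lies at 0.4 kcal/mol against the start, which counts as level.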